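A: The forecaster could see the two drawn structures, the bonds that change, the level and the medium. It saw no number of the calculation. The reactant is `[H]/N=[C:1]1/[NH:6][C:5]1(C=C)[CH:8](C)C`, the product `[H]/N=[C:1](\[C:5](C=C)=[N:6]\[H])[CH:8](C)C`.

B: Read the reactant for me.

A: C1, N6 and C5 make a three-membered ring. C1 carries an exocyclic imine. C5 carries a vinyl group and the isopropyl carbon C8.

B: And the product?

A: The ring is gone. C1-N6 breaks, C8-C5 breaks, and C8-C1 forms. C5-N6 rises to a double bond. The four reacting atoms form a ring of four at the saddle point.

B: What did the forecaster make of the ring bond?

A: The forecaster reasoned that a stretching ring bond would leave positive character on C1 and extra electron density on N6. It reasoned that the lone pair of the exocyclic imine nitrogen could steady C1. The ring bond should therefore be largely broken at the transition state.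

B: And the migrating group?

A: The forecaster pictured the isopropyl carbon bridging the two ring carbons, roughly equally far from either. It thought that a secondary carbon would support the partial positive charge of such a bridge. Its old bond should be stretched though not gone.

B: What look would that give the transition state?

A: The forecaster judged that the geometry would be neither reactant-like nor product-like. The expected position was central.

B: And the height?

A: The forecaster expected help from the opening of the small ring, from a second carbon-nitrogen double bond and from conjugation in the product. It reasoned that cleaving one bond heterolytically and handing an alkyl group across would carry a real cost all the same. A moderate barrier was expected.

B: Now the saddle point itself. What are the distances?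

A: The calculation gives C8-C5 at 1.98 Å and C1-N6 at 2.35 Å and C8-C1 at 2.34 Å at the transition state. C8 thus sits nearer to C5 than to C1, so the bridge is less even than the forecaster pictured.

B: How are bond orders defined here?

A: On that, bond orders are Wiberg bond orders in the IAO basis and charges are IAO charges, at B3LYP-D3(BJ)/def2-SVP on the data set's geometries. The calculation gives C8-C5 with a bond order of 0.42 at the transition state, C1-N6 with a bond order of 0.23 and C8-C1 with a bond order of 0.27. The remaining ring bond appears as C5-N6 with a bond order of 1.40.

B: How far has each bond come?

A: On the two breaking bonds: C8-C5 has made 56% of its change in bond order, and C1-N6 has made 81% of its change in bond order. On the forming bond: C8-C1 has made 27% of its change in bond order. Over all three, on average the three forming and breaking bonds stand at 55% of their change in bond order.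

B: Where does the charge sit?

A: The calculation gives C1 with a charge of 0.21 e and N6 with a charge of -0.64 e. The migrating carbon appears as C8 with a charge of -0.03 e.

B: Then the energies. Under which convention?

A: For what comes next, the level is B3LYP-D3/TZVP in the gas phase and the energies are given in electronic energy, unless something else is named; a barrier is counted from the reactant as the data set optimised it on its own. Bond orders and charges are ours, at B3LYP-D3(BJ)/def2-SVP on the geometries of the RGD1 data set; the energies are that set's own, at B3LYP-D3/TZVP; the set assigned the saddle point to this reaction with a trained classifier, and it reports no path followed from it at a DFT level. The data set lists this step in the opposite direction: the side told here as the reactant is the one that it lists as the product, and the barrier told here is counted from the data set's own energies of the saddle point and of that side.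

B: How high is the climb?

A: The calculation gives a barrier of 59.2 kcal/mol in electronic energy at B3LYP-D3/TZVP in the gas phase (above the reactant as the data set optimised it on its own).

B: And the two sides against each other?

A: The calculation gives a reaction energy of -24.2 kcal/mol in electronic energy at B3LYP-D3/TZVP in the gas phase (between the molecules of the two sides, each as the data set optimised it on its own). For the way back it gives an 83.4 kcal/mol reverse barrier in electronic energy at B3LYP-D3/TZVP in the gas phase (above the product as the data set optimised it on its own).

B: Take the forecast item by item. The old bond of the isopropyl carbon?

A: On C8-C5: the blind forecast of 2.00 Å for C8-C5 at the transition state is 0.02 Å longer than the calculated value and counts as a hit.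

B: The ring bond?

A: On C1-N6: the forecast of 2.25 Å for C1-N6 is 0.10 Å shorter than the calculated value and counts as a hit.

B: The look of the saddle point?

A: On its position: the blind forecast that the transition state would be central holds: the transition state is central.

B: And the barrier?

A: On the barrier: the blind forecast of 33.0 kcal/mol for the barrier in electronic energy at B3LYP-D3/TZVP in the gas phase (above the reactant as the data set optimised it on its own) lies 26.2 kcal/mol under the calculated value.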